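On seeing `C=C([CH:10]=[O:2])[CH:9]([OH:11])[CH2:7][CH3:4]`, the forecaster thought of a fragmentation in which two hydrogen atoms change places while the ethyl end leaves as ethene. The whole step is `C=C([CH:10]=[O:2])[CH:9]([OH:11])[CH2:7][CH3:4]>>C=C([CH2:10][OH:2])[CH:9]=[O:11].[CH2:4]=[CH2:7]`.

Which bonds are at stake? The drawn structures answer that. C4-H4 breaks and C10-H4 forms. O11-H11 breaks and O2-H11 forms. C7-C9 breaks, which sets `C=C` apart from `C=C(C=O)CO`. The reacting atoms form a ring of eight atoms at the transition state.

How high did the forecaster expect the barrier to be? The forecaster reasoned that breaking a methyl carbon-hydrogen bond and a carbon-carbon single bond in one step should be costly. It reasoned that the hydrogen shift between the two oxygen atoms should ease the cost, and that the conjugated product and ethene should help as well.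

What did it expect of the two hydrogen atoms at the saddle point? The forecaster held that hydrogen shifts in cyclic transition states should be caught in the middle of their transfer. C4-H4 was therefore expected to be stretched beyond a normal carbon-hydrogen length. The forecaster argued that the oxygen-to-oxygen transfer should be close to thermoneutral and tight, and that O2-H11 should hence come out shorter than C4-H4.

Where did it expect the transition state to lie? With bond making and bond breaking pictured as equally advanced, the forecaster concluded that the saddle point should be central.

What does the geometry at the saddle point look like? The calculation gives lengths of 1.35 Å for C10-H4 and 1.02 Å for O2-H11 and 1.33 Å for C4-H4 and 1.93 Å for C7-C9 and 1.65 Å for O11-H11 at the transition state.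

How far has each bond come? A word on the measures is needed here: charges are IAO charges and bond orders are Wiberg bond orders in the IAO basis, at B3LYP-D3(BJ)/def2-SVP on the data set's geometries. For the hydrogen between the oxygen atoms, O11-H11 has made 83% of its change in bond order at the transition state, and O2-H11 has made 82% of its change in bond order. For the hydrogen between the carbon atoms, C4-H4 has made 51% of its change in bond order, and C10-H4 has made 48% of its change in bond order. For the carbon-carbon bond, C7-C9 has made 45% of its change in bond order. Comparing the two transfers, at the transition state, C4-H4 is less advanced than O2-H11. Over all five bonds, the several forming and breaking bonds have made 62% of their change in bond order on average at the transition state.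

How is the charge spread over the hydrogen atoms? The calculation gives a charge of 0.34 e on H11 and a charge of 0.11 e on H4.

What about the energies? The convention comes next: unless something else is named, an energy here is an electronic energy at B3LYP-D3/TZVP in the gas phase, and a barrier is counted from the reactant as the data set optimised it on its own. The energies are the RGD1 data set's own, at B3LYP-D3/TZVP; the set assigned the saddle point to this reaction with a trained classifier and reports no path followed from it at a DFT level; bond orders and charges are ours, at B3LYP-D3(BJ)/def2-SVP on the data set's geometries. The calculation gives a barrier of 74.0 kcal/mol in electronic energy at B3LYP-D3/TZVP in the gas phase (above the reactant as the data set optimised it on its own). For the two sides it gives a reaction energy of 25.1 kcal/mol in electronic energy at B3LYP-D3/TZVP in the gas phase (between the molecules of the two sides, each as the data set optimised it on its own). The back reaction has a reverse barrier of 48.9 kcal/mol in electronic energy at B3LYP-D3/TZVP in the gas phase (above the separate products, each as the data set optimised it on its own).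

What became of each guess? On the barrier, the blind forecast of 36.0 kcal/mol for the barrier in electronic energy at B3LYP-D3/TZVP in the gas phase (above the reactant as the data set optimised it on its own) came out 38.0 kcal/mol too low. On the carbon-hydrogen length, the blind forecast of 1.35 Å for C4-H4 at the transition state came out 0.02 Å too long, which counts as a hit. On the oxygen-hydrogen length, the forecast of 1.20 Å for O2-H11 came out 0.18 Å too long. On the place of the saddle point, the blind forecast that the transition state would be central does not hold: the saddle point is late.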